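`C/[C:6](C1CC1)=[S+:4]\[O-:9].C[C:7]#[C:1]Br>>C[C@@:6]1(C2CC2)[S:4][O:9][C:1](Br)=[C:7]1C`

`C/[C:6](c1c(F)c(F)c(F)c(F)c1F)=[S+:4]\[O-:9].C[C:7]#[C:1]Br>>C[C@@:6]1(c2c(F)c(F)c(F)c(F)c2F)[S:4][O:9][C:1](Br)=[C:7]1C`

The two reactions shown share their class: either one, taken from left to right as drawn, is a 1,3-dipolar cycloaddition of a sulfine (a thiocarbonyl oxide) to an alkyne.

Both reactions take the same alkyne, with a methyl group on C7 and a bromine on C1, and both take a sulfine whose carbon C6 carries a methyl group. On the left-hand side of each reaction stand two separate molecules: the alkyne and the sulfine. In the sulfine, C6 is doubly bonded to S4, S4 carries a positive formal charge, and O9, bonded to S4, carries a negative one. On the right-hand side of each stands one neutral molecule, built on a ring of five atoms that runs C6, S4, O9, C1, C7 and back to C6. The right-hand side has two bonds that the left-hand side lacks: C6-C7 and O9-C1. As drawn, no bond is gone outright: C6-S4 drops to a single bond, and C7-C1, a triple bond on the left-hand side, is a double bond in the ring. The one group that changes is the second group on C6: a three-membered carbon ring in the cyclopropyl member, and a benzene ring with fluorine on all five free positions in the pentafluorophenyl member. On both sides it sits directly on an atom whose bonds change: on the left-hand side on C6, doubly bonded to S4, and on the right-hand side on the ring atom C6, bonded to S4 and C7.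

Both reaction energies are defined alike: the difference between the separate, relaxed molecules of the two sides, with the left-hand side subtracted; what is compared throughout is the electronic reaction energy at B3LYP-D3(BJ)/def2-SVP; which member has the lower, that is the more negative, reaction energy is said only for differences above 1.0 kcal/mol; in the solvent model no structure is relaxed again: reactants and products stand as optimised in the gas phase.

In the gas phase, -61.3 kcal/mol is computed as the reaction energy of the cyclopropyl member, -58.0 kcal/mol as that of the pentafluorophenyl member: a difference of 3.3 kcal/mol, and the cyclopropyl member lies lower.

The cyclopropyl member's reaction energy in a conductor-like polarizable continuum model of acetonitrile amounts to -56.7 kcal/mol, the pentafluorophenyl member's to -54.8 kcal/mol; the two differ by 1.9 kcal/mol, with the cyclopropyl member the lower.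

Subtracting the cyclopropyl member's reaction energy from the pentafluorophenyl member's gives the energy of a formal exchange: the pentafluorophenyl member's reaction forwards, the cyclopropyl member's backwards.

As the medium changes, the cyclopropyl member's reaction energy shifts by +4.6 kcal/mol, the pentafluorophenyl member's by +3.2 kcal/mol; the difference reads +3.3 kcal/mol in the gas phase and +1.9 kcal/mol in the conductor-like model of acetonitrile and so changes by 1.4 kcal/mol.

In this class, where 566 pairs of 461 reactions are counted, one reaction energy shifts by 4.7 kcal/mol and a pair's difference by 0.5 kcal/mol (median sizes); in eight pairs out of ten the difference changes by 1.0 kcal/mol at most; a lower member can be named in the gas phase in 435 pairs: in the conductor-like model of acetonitrile the same member is lower in 411, the other in 1, and the call is too close in 23; that count includes this pair.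

If a further pair from the class is to be judged, the difference in the gas phase serves as the estimate in the conductor-like model of acetonitrile, to within 1.0 kcal/mol eight times out of ten; the ranking is kept in 411 of 435 ranked pairs; for a single reaction energy the median shift is 4.7 kcal/mol, two times the difference's 0.5 kcal/mol or more; the accuracy of the continuum model is not what these counts test.

This pair's own difference changes by 1.4 kcal/mol between the two settings, outside the rule's 1.0 kcal/mol; the cyclopropyl member stays the lower member, in the gas phase and in the conductor-like model of acetonitrile.

How often such an estimate holds was counted on some computed cases of the class; for further cases it may hold less often.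

The def2-SVP basis is too small for the bonds of oxidised sulfur. The gas-phase reaction energies are better taken from ωB97M-V/def2-TZVP, which on the same geometries gives -51.7 kcal/mol for the cyclopropyl member and -49.4 kcal/mol for the pentafluorophenyl member. In acetonitrile, by the same solvent shifts as above, they become -47.1 kcal/mol for the cyclopropyl member and -46.2 kcal/mol for the pentafluorophenyl member, so there the two reaction energies are too close to rank.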